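`CC(=O)c1cccc([C:3]#[N+:6][S-:9])c1.Br[C:8]#[CH:5]>>CC(=O)c1cccc(-[c:3]2[n:6][s:9][cH:5][c:8]2Br)c1`

`COCc1cccc([C:3]#[N+:6][S-:9])c1.Br[C:8]#[CH:5]>>COCc1cccc(-[c:3]2[n:6][s:9][cH:5][c:8]2Br)c1`

Taken from left to right as drawn, the one reaction is a 1,3-dipolar cycloaddition of a nitrile sulfide to an alkyne and so is the other.

The acetyl member and the methoxymethyl member share their reacting core and their second molecule, bromoacetylene. The left-hand side of each holds two molecules. One is a benzene ring carrying a nitrile sulfide unit: C3 is triple-bonded to N6, and N6 is bonded to S9, with a formal plus charge on N6 and a formal minus charge on S9. The other is bromoacetylene, with bromine on C8, hydrogen on C5, and a triple bond between C8 and C5.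

The right-hand side of each is one molecule: a five-membered isothiazole ring made of C3, N6, S9, C5 and C8, attached to the benzene ring through C3. Two bonds are new: C3-C8 forms and S9-C5 forms. C3-N6 and C8-C5, triple on the left-hand side, are ring bonds on the right-hand side. The formal charges on N6 and S9 are gone.

One group is changed. The acetyl member has an acetyl group on the benzene ring, and the methoxymethyl member has a methoxymethyl group in that position. On both sides of each reaction, that position is meta to the ring carbon holding C3. The group stands on none of the atoms whose bonds change and next to none of them: ring carbons lie between it and C3.

Lower means more negative or less positive, and a lower member is named only where the two differ by more than 1.0 kcal/mol; for both members the reaction energy is taken between the separate, relaxed molecules of the two sides, right-hand side less left-hand side; the structures of reactants and products were optimised once, at B3LYP-D3(BJ)/def2-SVP, and both levels use them; what is compared throughout is the electronic reaction energy in the gas phase.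

At B3LYP/def2-SVP, -75.3 kcal/mol is computed as the reaction energy of the acetyl member, -74.1 kcal/mol as that of the methoxymethyl member; the difference comes to 1.2 kcal/mol, and the lower value belongs to the acetyl member.

The acetyl member has a reaction energy of -84.3 kcal/mol at B3LYP-D3(BJ)/def2-SVP, the methoxymethyl member one of -83.6 kcal/mol; the two differ by 0.7 kcal/mol: too close to call.

The difference, the methoxymethyl member's reaction energy less the acetyl member's, is what a formal exchange would cost or give: the methoxymethyl member's reaction forwards together with the acetyl member's backwards.

The step from B3LYP/def2-SVP to B3LYP-D3(BJ)/def2-SVP changes the reaction energy of the acetyl member by -9.0 kcal/mol and that of the methoxymethyl member by -9.5 kcal/mol; that takes the difference from +1.2 kcal/mol to +0.7 kcal/mol: a change of 0.5 kcal/mol.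

For 363 pairs from 281 reactions of the class, this change of level shifts a reaction energy by 8.2 kcal/mol and the difference within a pair by 0.3 kcal/mol, median sizes; in eight pairs out of ten the difference changes by at most 0.9 kcal/mol; a lower member can be named at B3LYP/def2-SVP in 216 pairs: at B3LYP-D3(BJ)/def2-SVP the same member is lower in 176, the other in none, and the call is too close in 40; that count includes this pair.

For one more pair from the class, no correction is applied: the difference at B3LYP/def2-SVP is taken over at B3LYP-D3(BJ)/def2-SVP, and eight times out of ten that misses by 0.9 kcal/mol or less; of the 216 ranked pairs the ranking survives in 176; single reaction energies are shifted at least twice as much, 8.2 kcal/mol against 0.3 kcal/mol in the median; agreement between the two settings is counted; the accuracy of either level is a separate matter.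

Held against that rule, this pair's difference changes by 0.5 kcal/mol, within the rule's 0.9 kcal/mol; the ranking that can be given at B3LYP/def2-SVP, with the acetyl member lower, is too close to call at B3LYP-D3(BJ)/def2-SVP.

How often such an estimate holds was counted on some computed cases of the class; for further cases it may hold less often.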